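Student: How high is the barrier when `COC(=O)N(N)O` sheds carbon dioxide, and what does the transition state look like?

Tutor: Let us begin the way a forecaster did who saw nothing beyond the drawn structures. The forecaster thought at once of a methyl group that wanders from the ester oxygen to the nitrogen atom while the carbonyl carbon leaves as carbon dioxide. Written with labels, the step is `N[N:7](O)[C:4](=O)[O:5][CH3:1]>>N[N:7](O)[CH3:1].O=[C:4]=[O:5]`. The bond C1-N7 forms, and both C1-O5 and N7-C4 break. The reacting atoms C1, O5, C4 and N7 close a ring of four atoms at the transition state.

The forecaster pictured the methyl carbon bound weakly to oxygen and to nitrogen alike, as in a backside displacement. It reasoned that the incoming and the leaving atom are tied to each other through a single carbon, and that this tie would force a poor alignment. The forecaster judged the nitrogen to be a weak nucleophile, since it carries a hydroxyl and an amino group. It also expected a cost for disturbing the ester group before any stability of carbon dioxide could be recovered. From all this the forecaster concluded that the climb would be costlier than that of ordinary ester eliminations.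

On the geometry, the forecaster expected both partial bonds at the methyl carbon to be stretched beyond ordinary single bonds. The bond to nitrogen should be the longer of the two, the forecaster reasoned, since nitrogen is the larger atom and that bond would be less developed. The forecaster assumed that carbon dioxide would be only partly formed and that the methyl group would lie evenly between its two partners. It therefore expected a central transition state.

Now to the calculation, beginning with the geometry. The new bond appears in the optimised saddle point with a C1-N7 distance of 2.13 Å at the transition state. The forecast of 2.05 Å for C1-N7 is 0.08 Å shorter than the calculated value and counts as a hit. The bond from the methyl carbon to oxygen starts from a C1-O5 distance of 1.42 Å at the reactant end of the path, and the saddle point has a C1-O5 distance of 2.08 Å at the transition state. As to this second distance, the forecast of 1.98 Å for C1-O5 is 0.10 Å shorter than the calculated value and counts as a hit. The third bond of the ring goes from an N7-C4 distance of 1.44 Å at the reactant end of the path to an N7-C4 distance of 1.53 Å at the transition state.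

Lengths tell only part of the story, and bond orders tell how far each bond has come. For these, the charges are IAO charges and the bond orders are of Wiberg's kind, in the IAO basis, at B3LYP-D3(BJ)/def2-SVP. By that count, C1-N7 has covered 40% of the way to its product bond order at the transition state, and C1-O5 has covered 59% of the way to its product bond order. For the bond that releases carbon dioxide, N7-C4 has covered 21% of the way to its product bond order. Over the set, the three forming and breaking bonds have made 40% of their change in bond order on average. On the place of the saddle point along the path, the blind forecast that the transition state would be central holds: the transition state is central.

That leaves your question about the height. A word on conventions: the level is ωB97M-V/def2-TZVP//B3LYP-D3(BJ)/def2-SVP in the gas phase and the energies are given in electronic energy, unless something else is named; a barrier is counted from the minimum at the reactant end of the path. The whole step comes with a reaction energy of -24.9 kcal/mol in electronic energy between the minima at the two ends of the path at ωB97M-V/def2-TZVP//B3LYP-D3(BJ)/def2-SVP in the gas phase. Computed for the climb is a barrier in electronic energy above the minimum at the reactant end of the path at ωB97M-V/def2-TZVP//B3LYP-D3(BJ)/def2-SVP in the gas phase that comes to 59.3 kcal/mol. Here the blind forecast of 55.0 kcal/mol for the barrier in electronic energy above the minimum at the reactant end of the path at ωB97M-V/def2-TZVP//B3LYP-D3(BJ)/def2-SVP in the gas phase lies 4.3 kcal/mol under the calculated value.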